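`N1[C@@H]2[C@H]1[C@@H:8]1[O:7][C@H:5]21`

C5 and C8 each carry one hydrogen, are bonded to each other and share the oxygen O7, and next to each stands a carbon of an aziridine ring; the step as drawn is `N1[C@@H]2[C@H]1[C@@H:8]1[O:7][C@H:5]21>>N1[C@@H]2[C@H]1[C-:8]=[O+:7][CH2:5]2`. A class means here the same pattern of bonds that form, break or change their order, between the same elements; its members are steps of two public data sets, computed anew. The reactant is a tricyclic compound built on a four-membered carbocycle, whose corners are C5, C8 and two unlabelled carbons. O7 bridges C5 and C8 as an epoxide. The nitrogen, which bears one hydrogen, bridges the two unlabelled carbons as the aziridine. The two three-membered rings therefore stand on opposite edges of the four-membered ring. Each of the four carbons bears one hydrogen, and the skeleton carries no other substituent, so the reacting atoms have only hydrogen, ring carbon and ring oxygen around them. The named hydrogen H8 starts on C8. In this one step C8-H8 breaks and C5-H8 forms, which takes H8 across to the neighbouring carbon. C5-C8 breaks in the same step, and O7-C8 rises to a double bond. At the saddle point the reacting atoms C5, C8 and H8 form a three-membered ring, and O7-C8 lies outside it. New in the product, `[C-:8]1=[O+:7][CH2:5][C@@H]2N[C@H]12`, is a five-membered ring that contains O7 and remains fused to the aziridine. C5 is now a methylene carbon, C8 bears no hydrogen and a formal negative charge, and O7 bears a formal positive charge. The geometries come from B3LYP-D3(BJ)/def2-SVP; the barriers, electronic energies in the gas phase, count from the minimum at the reactant end of the path. Between M06-2X/def2-TZVP and ωB97M-V/def2-TZVP this step's barrier moves by -1.0 kcal/mol: from 57.7 kcal/mol to 56.7 kcal/mol. For that change the class's median is -0.8 kcal/mol over 223 steps computed alike; eight of ten lie between -2.2 kcal/mol and -0.2 kcal/mol; this step lies inside that span. The barrier at M06-2X/def2-TZVP with the class's median added came within 1.4 kcal/mol of the barrier at ωB97M-V/def2-TZVP in eight of ten or more of these steps: allow for as much on a next step of the class. For this step too the sum came within the allowance: 56.9 kcal/mol, 0.2 kcal/mol from its barrier at ωB97M-V/def2-TZVP; without the median added the miss is 1.0 kcal/mol; this step is itself among the 223 steps counted.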